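Start with the ring in `FC(F)(F)[C:5]1=[N:8][C@@H:2](c2ccccc2Cl)[CH2:9]1`. It holds four atoms: C5, N8, C2 and C9. C5 carries the trifluoromethyl group and a double bond to N8. C2 carries one hydrogen and a benzene ring with a chlorine on the carbon next to the point of attachment. C9 is a methylene that joins C2 to C5. The whole change as drawn is `FC(F)(F)[C:5]1=[N:8][C@@H:2](c2ccccc2Cl)[CH2:9]1>>FC(F)(F)[C:5](/[N:8]=[CH:2]\c1ccccc1Cl)=[CH2:9]`. As drawn, from left to right, this step is a four-electron ring opening of a 1-azetine.

Reading the two sides against each other, one ring bond goes: C9-C2 breaks. The open chain then needs its double bonds redrawn: C5-N8 drops to a single bond, N8-C2 rises to a double bond, and C9-C5 rises to a double bond. The trifluoromethyl group stays on C5 and the chlorinated ring stays on C2, so both groups sit on reacting atoms from start to finish.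

That leaves a few plain questions. How far has C9-C2 stretched at the top of the path? Have the other three ring bonds moved with it? Does either end of the breaking bond pick up charge on the way? And how high is the climb?

Bond orders are Wiberg bond orders in the IAO basis and charges are IAO charges, at B3LYP-D3(BJ)/def2-SVP. The bond that has to go shows a C9-C2 distance of 1.57 Å at the reactant end of the path, against a C9-C2 distance of 2.15 Å at the transition state. In bond-order terms the same structure has a bond order of 0.53 for C9-C2. C9-C2 stands at 48% of its change in bond order. Across the rest of the ring we find a bond order of 1.31 for C9-C5, a bond order of 1.29 for N8-C2 and a bond order of 1.57 for C5-N8. Where on the path does this structure lie? This is a central transition state, and the path runs in one stage.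

Now the charges at the two ends of the breaking bond. On the methylene side there is C9 with a charge of -0.28 e at the reactant end of the path, against C9 with a charge of -0.33 e at the transition state. On the side of the chlorinated ring there is C2 with a charge of 0.02 e at the reactant end of the path, against C2 with a charge of 0.07 e at the transition state.

Next comes the cost of getting there. What follows is free energy (harmonic, 1 M) at ωB97M-V/def2-TZVP on geometries from B3LYP-D3(BJ)/def2-SVP in the gas phase wherever nothing else is named, with each barrier counted from the reactant at its lowest located minimum. The barrier in free energy (harmonic, 1 M) above the reactant at its lowest located minimum in the gas phase, always with the saddle point and the minima on both sides as optimised at B3LYP-D3(BJ)/def2-SVP, comes to 32.8 kcal/mol at B3LYP-D3(BJ)/def2-SVP, 37.6 kcal/mol at M06-2X/6-311+G(d,p), 37.2 kcal/mol at M06-2X/def2-TZVP, 38.9 kcal/mol at ωB97X-D/def2-TZVP and 37.8 kcal/mol at ωB97M-V/def2-TZVP.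

Does a solvent model move the climb? Going from the gas phase to the SMD (solvation model based on density) continuum model of acetonitrile at B3LYP-D3(BJ)/def2-SVP, in electronic energy, raises the barrier, counted from the reactant at its lowest located minimum, by 1.1 kcal/mol. Going from the gas phase to the SMD (solvation model based on density) continuum model of toluene at B3LYP-D3(BJ)/def2-SVP, in electronic energy, moves the barrier, counted from the reactant at its lowest located minimum, by 1.0 kcal/mol, which counts as about the same.

Where does the step end? The open chain `C=C(/N=C\c1ccccc1Cl)C(F)(F)F` comes in with a -2.4 kcal/mol reaction energy in free energy (harmonic, 1 M) between the separate, relaxed molecules of the two sides at ωB97M-V/def2-TZVP//B3LYP-D3(BJ)/def2-SVP in the gas phase.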